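A: Start with the bonds. In `C[C:3](=O)[C:8](=[O:2])[CH:6]=[O:4]` the central carbonyl carbon C8 sits between the acetyl carbon C3 and the aldehyde carbon C6. Two bonds have to go: C3-C8 breaks and C8-C6 breaks. One has to be made: C3-O4 forms.

B: Then C8 leaves with O2 alone?

A: Yes, as `[O+:2]#[C-:8]`. What remains is `C[C:3](=O)[O+:4]=[CH-:6]`, where the acetyl carbon C3 now hangs on the former aldehyde oxygen O4, and C6 is drawn with a negative formal charge next to a positive O4.

B: Which atoms take part at the saddle point?

A: C3, C8, C6 and O4. At the saddle point the reacting atoms form a ring of four atoms.

B: Where do the geometries come from?

A: The saddle point and the minima on both sides were optimised at B3LYP-D3(BJ)/def2-SVP in the gas phase. Every other level is a single point on those geometries.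

B: Then fix the convention.

A: Here energies are given in electronic energy at B3LYP-D3(BJ)/def2-SVP in the gas phase, unless something else is named, and a barrier is counted from the minimum at the reactant end of the path.

B: How high is the climb at the geometry's own level?

A: The calculation gives a barrier of 65.0 kcal/mol in electronic energy above the minimum at the reactant end of the path at B3LYP-D3(BJ)/def2-SVP in the gas phase.

B: And with the same functional and basis set once the dispersion term is left out?

A: For that the calculation gives a barrier of 65.2 kcal/mol in electronic energy above the minimum at the reactant end of the path at B3LYP/def2-SVP//B3LYP-D3(BJ)/def2-SVP in the gas phase.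

B: What about the other functional with its own basis set?

A: There the calculation gives a barrier of 63.4 kcal/mol in electronic energy above the minimum at the reactant end of the path at ωB97M-V/def2-TZVP//B3LYP-D3(BJ)/def2-SVP in the gas phase.

B: Now the reaction energies, in the same order. Where does the product end lie?

A: At the geometry's own level the calculation gives a reaction energy of 56.5 kcal/mol in electronic energy between the minima at the two ends of the path at B3LYP-D3(BJ)/def2-SVP in the gas phase.

B: Next level?

A: The calculation gives a reaction energy of 55.7 kcal/mol in electronic energy between the minima at the two ends of the path at B3LYP/def2-SVP//B3LYP-D3(BJ)/def2-SVP in the gas phase.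

B: And the last?

A: The calculation gives a reaction energy of 47.8 kcal/mol in electronic energy between the minima at the two ends of the path at ωB97M-V/def2-TZVP//B3LYP-D3(BJ)/def2-SVP in the gas phase.

B: Back to the barrier. How much does the number move against the geometry's own level? Take the dispersion term to begin with.

A: By the calculation, at B3LYP-D3(BJ)/def2-SVP, in electronic energy, the D3(BJ) dispersion term moves the barrier, counted from the minimum at the reactant end of the path, by 0.2 kcal/mol, which counts as about the same.

B: And the change of functional and basis set?

A: By the calculation, going from B3LYP-D3(BJ)/def2-SVP to ωB97M-V/def2-TZVP//B3LYP-D3(BJ)/def2-SVP, in electronic energy in the gas phase, lowers the barrier, counted from the minimum at the reactant end of the path, by 1.6 kcal/mol.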